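`O=C1CC[N+:1](=[CH2:4])[N-:5]1.C/[CH:8]=[CH:2]/CO>>C[C@@H:8]1[N:5]2C(=O)CC[N:1]2[CH2:4][C@H:2]1CO`

`O=C1CC[N+:1](=[CH2:4])[N-:5]1.CO/[CH:2]=[CH:8]/C>>CO[C@@H:2]1[CH2:4][N:1]2CCC(=O)[N:5]2[C@H:8]1C`

The two reactions drawn here belong to one class: read from left to right, each is a 1,3-dipolar cycloaddition of an azomethine imine to an alkene.

The single change between the two structures is the group on C2: the hydroxymethyl member has a hydroxymethyl group there, joined through its carbon, and the methoxy member has a methoxy group, joined through its oxygen. This group stands directly on an alkene carbon that gains a bond in the reaction. Everything else in the drawing is shared. The azomethine imine is built on a five-membered ring of two adjacent nitrogens, two methylene carbons and a carbonyl carbon. Its ring nitrogen N1 carries the positive formal charge and a double bond to the exocyclic methylene carbon C4, while N5, the neighbouring nitrogen, carries the negative formal charge and is bonded to the carbonyl carbon. The alkene C2-C8 has a methyl group on C8. In both reactions two bonds form, C4-C2 and N5-C8. No bond breaks as drawn; C4-N1 drops to a single bond, and C2-C8 drops to a single bond. Each product is a neutral bicycle of two five-membered rings sharing one nitrogen-nitrogen bond. Its new ring carries the methyl group on C8 and the varied group on C2.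

Each structure is the one optimised in the gas phase, with the solvent model added by a single-point calculation; the zero of both barriers is the separated molecules; the numbers compared are electronic energies at B3LYP-D3(BJ)/def2-SVP; which barrier is the lower is said only for gaps over 1.0 kcal/mol. In the gas phase one finds a barrier of 5.2 kcal/mol for the hydroxymethyl member and of 11.4 kcal/mol for the methoxy member: the hydroxymethyl member has the lower barrier, by 6.2 kcal/mol. The hydroxymethyl member's barrier stands at 10.1 kcal/mol and the methoxy member's at 16.5 kcal/mol in a conductor-like polarizable continuum model of acetonitrile; the gap is 6.4 kcal/mol, and the lower barrier is the hydroxymethyl member's. The hydroxymethyl member's barrier moves by +4.9 kcal/mol from the gas phase to the conductor-like model of acetonitrile, the methoxy member's by +5.1 kcal/mol; the gap between the two, counted as the methoxy member's barrier less the hydroxymethyl member's, changes from +6.2 kcal/mol to +6.4 kcal/mol, by 0.2 kcal/mol. For the 105 pairs counted in this class, which 134 reactions make up, a single barrier moves by a median of 4.1 kcal/mol, the gap of a pair by a median of 0.8 kcal/mol, signs left aside; eight of ten gaps stay within 1.4 kcal/mol; taken over the 79 pairs whose gap is called in the gas phase: the same order in the conductor-like model of acetonitrile in 64, the other order in none, too close to call in 15; this pair is one of those counted. Should a further pair of this class come up, the gap in the gas phase stands for the gap in the conductor-like model of acetonitrile, give or take 1.4 kcal/mol in eight cases of ten; a barrier by itself moves by 4.1 kcal/mol in the median, at least twice as far as a gap (0.8 kcal/mol); these numbers are on the change of medium alone, not on how true the continuum model is. For this pair the gap's move is 0.2 kcal/mol: within the 1.4 kcal/mol that covers eight cases of ten; the pair's order holds: the hydroxymethyl member has the lower barrier in the gas phase and in the conductor-like model of acetonitrile.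

How often such an estimate holds was counted on some computed cases of the class; for further cases it may hold less often.

The members are compared by their endo transition states, and the exo ones are left out. Endo and exo go by the alkene's methyl group here, and not by the group that is varied.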